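`Fc1ccccc1-[c:3]1[n:4][n:9][n:1](-c2ccccc2)[n:5]1`

Notes to self on this tetrazole. The five-membered ring holds one carbon and four nitrogens: C3 carries a fluorophenyl group, with the fluorine on the ring carbon next to the point of attachment, and N1 carries a plain phenyl group. N5 lies between C3 and N1, and N4 and N9 form the other side of the ring.

The step as drawn: `Fc1ccccc1-[c:3]1[n:4][n:9][n:1](-c2ccccc2)[n:5]1>>Fc1ccccc1[C:3]#[N+:5][N-:1]c1ccccc1.[N:4]#[N:9]`.

The step drawn here, read from left to right, is a loss of dinitrogen from a 2,5-disubstituted tetrazole to a nitrile imine.

Two bonds break, C3-N4 and N1-N9. N4 and N9 leave as a separate molecule, drawn with a triple bond between them. C3 and N5 are also drawn with a triple bond in the product, where N5 has a formal plus charge and N1, still on its phenyl group, has a formal minus charge.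

The saddle point and the minima on both sides were optimised at B3LYP-D3(BJ)/def2-SVP, and every other level here is a single point on those geometries. How high is the barrier at the geometry's own level, what is the reaction energy there, and how far do both numbers differ from level to level?

The level is B3LYP-D3(BJ)/def2-SVP in the gas phase and the energies are given in electronic energy, unless something else is named; a barrier is counted from the reactant at its lowest located minimum.

For the geometry's own level, the calculation gives a barrier in electronic energy above the reactant at its lowest located minimum at B3LYP-D3(BJ)/def2-SVP in the gas phase that comes to 37.7 kcal/mol. Beside it stands a reaction energy of 19.4 kcal/mol in electronic energy between the separate, relaxed molecules of the two sides at B3LYP-D3(BJ)/def2-SVP in the gas phase.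

Start with the level that carries the same functional's name: it has a barrier in electronic energy above the reactant at its lowest located minimum at B3LYP/6-31G(d)//B3LYP-D3(BJ)/def2-SVP in the gas phase that comes to 37.5 kcal/mol. Next to that comes a reaction energy of 17.4 kcal/mol in electronic energy between the separate, relaxed molecules of the two sides at B3LYP/6-31G(d)//B3LYP-D3(BJ)/def2-SVP in the gas phase. In electronic energy in the gas phase, the change from B3LYP-D3(BJ)/def2-SVP to B3LYP/6-31G(d)//B3LYP-D3(BJ)/def2-SVP moves the barrier, counted from the reactant at its lowest located minimum, by 0.2 kcal/mol, which counts as about the same.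

Now the same basis set with another functional, which gives a barrier in electronic energy above the reactant at its lowest located minimum at M06-2X/6-31G(d)//B3LYP-D3(BJ)/def2-SVP in the gas phase that comes to 47.6 kcal/mol. The two sides there are separated by a reaction energy of 23.9 kcal/mol in electronic energy between the separate, relaxed molecules of the two sides at M06-2X/6-31G(d)//B3LYP-D3(BJ)/def2-SVP in the gas phase. In electronic energy in the gas phase, the change from B3LYP-D3(BJ)/def2-SVP to M06-2X/6-31G(d)//B3LYP-D3(BJ)/def2-SVP raises the barrier, counted from the reactant at its lowest located minimum, by 9.9 kcal/mol.

Back on the geometry's basis set, a third functional has a barrier in electronic energy above the reactant at its lowest located minimum at PBE0-D3(BJ)/def2-SVP//B3LYP-D3(BJ)/def2-SVP in the gas phase that comes to 46.3 kcal/mol. With it goes a reaction energy of 29.1 kcal/mol in electronic energy between the separate, relaxed molecules of the two sides at PBE0-D3(BJ)/def2-SVP//B3LYP-D3(BJ)/def2-SVP in the gas phase. In electronic energy in the gas phase, the change from B3LYP-D3(BJ)/def2-SVP to PBE0-D3(BJ)/def2-SVP//B3LYP-D3(BJ)/def2-SVP raises the barrier, counted from the reactant at its lowest located minimum, by 8.6 kcal/mol.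

Still on that basis set, a fourth functional comes with a barrier in electronic energy above the reactant at its lowest located minimum at ωB97X-D/def2-SVP//B3LYP-D3(BJ)/def2-SVP in the gas phase that comes to 49.4 kcal/mol. Its counterpart for the two sides is a reaction energy of 27.1 kcal/mol in electronic energy between the separate, relaxed molecules of the two sides at ωB97X-D/def2-SVP//B3LYP-D3(BJ)/def2-SVP in the gas phase. In electronic energy in the gas phase, the change from B3LYP-D3(BJ)/def2-SVP to ωB97X-D/def2-SVP//B3LYP-D3(BJ)/def2-SVP raises the barrier, counted from the reactant at its lowest located minimum, by 11.7 kcal/mol.

Finally, that fourth functional with another basis set has a barrier in electronic energy above the reactant at its lowest located minimum at ωB97X-D/def2-TZVP//B3LYP-D3(BJ)/def2-SVP in the gas phase that comes to 46.2 kcal/mol. Alongside it stands a reaction energy of 20.6 kcal/mol in electronic energy between the separate, relaxed molecules of the two sides at ωB97X-D/def2-TZVP//B3LYP-D3(BJ)/def2-SVP in the gas phase. In electronic energy in the gas phase, the change from B3LYP-D3(BJ)/def2-SVP to ωB97X-D/def2-TZVP//B3LYP-D3(BJ)/def2-SVP raises the barrier, counted from the reactant at its lowest located minimum, by 8.5 kcal/mol.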